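What could the forecaster see, and what was hidden? It saw the drawn structures, the list of bonds that change, and the name of the method. It saw no energy, no length and no bond order from the calculation.

What do the structures show? The reactant is `[H]/N=[C:6](/C[NH:8]/[C:9](C)=N/[H])[CH3:1]`. The methyl carbon C1 is bonded to the imine carbon C6, and the amine nitrogen N8 is bonded to C9, which carries a methyl group and an imine nitrogen of its own. A methylene group stands between C6 and N8. The products are `[H]/N=[C:6]1/C[NH:8]1` and `C[C:9](=N)[CH3:1]`.

Which bonds change? C1-C6 breaks and C1-C9 forms, so the methyl group changes its carbon partner. N8-C9 breaks and N8-C6 forms, so C6, the methylene carbon and N8 make a ring of three atoms in the product. The four reacting atoms C1, C6, N8 and C9 form a ring of four at the transition state.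

How did the forecaster reason toward a barrier? The forecaster reasoned that a saturated methyl carbon handed between two trigonal carbons would have no good orbital arrangement. It reasoned that tearing N8 away from its conjugated neighbour should cost delocalisation. The forecaster judged that none of the groups present could stabilise charge building up on the migrating carbon. It thought the product side, with its small ring, would lie above the reactant. From all this the forecaster expected the climb to be among the costliest of elementary steps.

How did it reason toward the geometry? The forecaster pictured the migrating carbon between its two partners, and it expected both partial bonds to be stretched. Since the products should be the less stable side, the forecaster concluded that the transition state would be late. It expected the breaking bond of C1 to be somewhat longer than the forming one.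

What does the saddle point look like? The calculation gives lengths of 2.18 Å for C1-C9 and 1.51 Å for N8-C6 and 2.37 Å for C1-C6 and 1.49 Å for N8-C9 at the transition state.

How far has each bond changed there? A word on the measures: charges are IAO charges and bond orders are Wiberg bond orders in the IAO basis, at B3LYP-D3(BJ)/def2-SVP on the data set's geometries. Around the methyl carbon, C1-C6 has made 80% of its change in bond order at the transition state, and C1-C9 has made 36% of its change in bond order. Around the nitrogen, N8-C6 has made 70% of its change in bond order, and N8-C9 has made 27% of its change in bond order. Over the whole set, the four forming and breaking bonds have made 53% of their change in bond order on average.

Where does the charge sit? The calculation puts a charge of -0.63 e on C1, beside a charge of 0.28 e on C6 and a charge of 0.26 e on C9.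

How are the energies counted? The convention is this: unless something else is named, an energy here is an electronic energy at B3LYP-D3/TZVP in the gas phase, and a barrier is counted from the reactant as the data set optimised it on its own. The RGD1 data set gives the energies, at B3LYP-D3/TZVP; ours, on the set's geometries, are the bond orders and charges, at B3LYP-D3(BJ)/def2-SVP; the set assigned the saddle point to this reaction with a trained classifier, and it reports no path followed from it at a DFT level.

How high is the barrier? The calculation gives a barrier in electronic energy at B3LYP-D3/TZVP in the gas phase (above the reactant as the data set optimised it on its own) that comes to 126.7 kcal/mol.

How do the two sides compare? The calculation gives a 50.2 kcal/mol reaction energy in electronic energy at B3LYP-D3/TZVP in the gas phase (between the molecules of the two sides, each as the data set optimised it on its own). For the way back it gives a reverse barrier of 76.5 kcal/mol in electronic energy at B3LYP-D3/TZVP in the gas phase (above the separate products, each as the data set optimised it on its own).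

What became of the forecast, item by item? On the barrier: the blind forecast of 76.0 kcal/mol for the barrier in electronic energy at B3LYP-D3/TZVP in the gas phase (above the reactant as the data set optimised it on its own) came out 50.7 kcal/mol too low.

On the forming bond of the methyl carbon: the blind forecast of 2.08 Å for C1-C9 at the transition state came out 0.10 Å too short, which counts as a hit.

On the breaking bond of the methyl carbon: the forecast of 2.18 Å for C1-C6 came out 0.19 Å too short.

On the position of the saddle point: the blind forecast that the transition state would be late does not hold: the transition state is central.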